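`CC[B:2](CC)[CH2:6]/[CH:7]=[CH:3]/F>>CC[B:2](CC)[C@@H:3](F)[CH:7]=[CH2:6]`

`CC[B:2](CC)[CH2:6]/[CH:7]=[CH:3]/OC(F)(F)F>>CC[B:2](CC)[C@@H:3](OC(F)(F)F)[CH:7]=[CH2:6]`

The two reactions shown share their class: either one, taken from left to right as drawn, is a 1,3-borotropic shift of an allylboron compound.

Both reactions carry a diethylboryl unit around the boron atom B2 and a three-carbon chain running C6, C7, C3. On the left-hand side of each reaction, B2 is bonded to the methylene carbon C6, and the chain ends in the double bond between C7 and C3. On the right-hand side, B2 is bonded to C3, and C6 is the terminal methylene carbon of a vinyl group joined to C3 through C7. The bond B2-C3 is new on the right-hand side, and B2-C6 is gone. C7-C3 drops to a single bond, and C6-C7 rises to a double bond. The one group that is changed is the substituent on C3: a fluorine atom in the fluoro member, a trifluoromethoxy group in the trifluoromethoxy member. On both sides this group sits on C3, an atom whose bonds change. In the fluoro member, the fluorine atom itself is bonded to C3. In the trifluoromethoxy member, the oxygen atom is bonded to C3, and the three fluorine atoms are on the carbon beyond that oxygen.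

Lower means more negative or less positive, and a lower member is named only where the two differ by more than 1.0 kcal/mol; for both members the reaction energy is taken between the reactant and the product, each at its lowest located minimum, right-hand side less left-hand side; reactants and products keep the structures optimised at B3LYP-D3(BJ)/def2-SVP, at whichever level their energy is computed; gas phase and electronic energy are common to the four reaction energies.

The reaction energies at B3LYP-D3(BJ)/def2-SVP are 1.2 kcal/mol (the fluoro member) and 0.5 kcal/mol (the trifluoromethoxy member): too close to call, the difference being 0.7 kcal/mol.

The fluoro member's reaction energy at ωB97M-V/def2-TZVP amounts to 1.5 kcal/mol, the trifluoromethoxy member's to 0.1 kcal/mol: a difference of 1.4 kcal/mol, and the trifluoromethoxy member lies lower.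

Subtracting the fluoro member's reaction energy from the trifluoromethoxy member's gives the energy of a formal exchange: the trifluoromethoxy member's reaction forwards, the fluoro member's backwards.

Between B3LYP-D3(BJ)/def2-SVP and ωB97M-V/def2-TZVP the shifts in reaction energy are +0.3 kcal/mol for the fluoro member, -0.4 kcal/mol for the trifluoromethoxy member; the difference was -0.7 kcal/mol and becomes -1.4 kcal/mol: a change of 0.7 kcal/mol.

In this class, where 130 pairs of 95 reactions are counted, this change of level shifts a reaction energy by 0.8 kcal/mol and the difference within a pair by 1.4 kcal/mol, median sizes; in eight pairs out of ten the difference changes by at most 2.2 kcal/mol; 105 pairs can be ranked at B3LYP-D3(BJ)/def2-SVP, and at ωB97M-V/def2-TZVP the ranking is unchanged in 97, reversed in none and lost, as too close, in 8; this pair was itself counted for the class.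

In the case of one more pair from this class, no correction is applied: the difference at B3LYP-D3(BJ)/def2-SVP is taken over at ωB97M-V/def2-TZVP, and eight times out of ten that misses by 2.2 kcal/mol or less; in 97 of the 105 ranked pairs the lower member stays the same; here the difference is no steadier than a single reaction energy, whose median shift is 0.8 kcal/mol against 1.4 kcal/mol; whether either level is right in itself, these counts do not say.

In this pair the difference changes by 0.7 kcal/mol, within the rule's 2.2 kcal/mol; and a ranking is possible at ωB97M-V/def2-TZVP (the trifluoromethoxy member lower) but not at B3LYP-D3(BJ)/def2-SVP.

How often such an estimate holds was counted on some computed cases of the class; for further cases it may hold less often.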